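In `C[SiH:2](C)[CH2:6][C:3](C(F)F)=[O:5]>>C[SiH:2](C)[O:5][C:3](C(F)F)=[CH2:6]`, the bond to be made is Si2-O5 and the bond to be broken is Si2-C6. As drawn, from left to right, this step is a 1,3-shift of a silyl group from carbon to oxygen.

The reactant is a neutral, acyclic ketone with its carbonyl carbon at C3. Four atoms carry the change, and as drawn they form an open chain: Si2 is bonded to C6, C6 to C3, and C3 to O5. Si2 is a silicon centre with four single bonds: two to methyl groups, one to hydrogen and one to C6. C6 is a methylene carbon with two hydrogens, standing between the silicon and the carbonyl carbon. C3 has three neighbours: C6, O5 through the double bond, and the carbon of a difluoromethyl group, which holds two fluorines and a hydrogen. C3 bears no hydrogen on either side of the reaction. O5 is terminal, and its one neighbour in the reactant is C3. Neither side of the drawing holds a ring or a formal charge, and the two molecules are isomers.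

Across the step, C6-C3 rises to a double bond and C3-O5 drops to a single bond. The two methyl groups and the hydrogen stay bonded to Si2, and the difluoromethyl group stays bonded to C3. The product is a silyl enol ether: O5 now links Si2 to C3, and C6 is a terminal methylene end of the new double bond.

Geometries from B3LYP-D3(BJ)/def2-SVP; on them electronic energies in the gas phase, barriers from the reactant at its lowest located minimum. This step's barrier reads 37.8 kcal/mol at B3LYP-D3(BJ)/def2-SVP and 33.3 kcal/mol at ωB97M-V/def2-TZVP, a move by -4.5 kcal/mol. Eight of ten of the 118 steps of its class computed alike show a move between -4.1 kcal/mol and -2.7 kcal/mol, with a median of -3.5 kcal/mol: this step lies under the lower end of that span. The barrier at B3LYP-D3(BJ)/def2-SVP with the class's median added came within 0.8 kcal/mol of the barrier at ωB97M-V/def2-TZVP in eight of ten or more of these steps: allow for as much on a next step of the class. This step's own sum, 34.3 kcal/mol, misses its barrier at ωB97M-V/def2-TZVP by 1.0 kcal/mol: more than the allowance; taken as it is, the barrier at B3LYP-D3(BJ)/def2-SVP misses that at ωB97M-V/def2-TZVP by 4.5 kcal/mol; this step is one of the 118 steps counted.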